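In `CC(C)[C@@:6]1(C)[CH:3]=[CH:2][C:9]1=O>>CC(C)/[C:6](C)=[CH:3]/[CH:2]=[C:9]=O` one bond has to break, C9-C6, and none forms between atoms that were apart. The other bonds of the ring change their character. C9-C2 rises to a double bond. C3-C6 rises to a double bond. C2-C3 drops to a single bond. The oxygen stays on C9, and C6 keeps its methyl and isopropyl groups. The reactant holds a four-membered ring; the product holds none, and it is an open chain with C9 at one end of the carbon skeleton. As drawn, from left to right, this step is an electrocyclic ring opening of a cyclobutenone to a vinylketene.

How high is the saddle point between these two structures? From which minimum is that height counted? What happens to the number when the same geometries are taken to other levels of theory, and when the gas phase gives way to a continuum? And where does the step end, measured from its start?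

Unless something else is named, an energy here is an electronic energy at ωB97M-V/def2-TZVP on geometries from B3LYP-D3(BJ)/def2-SVP in the gas phase, and a barrier is counted from the reactant at its lowest located minimum. In the calculation, the step has to cross a barrier above the reactant at its lowest located minimum, in electronic energy at ωB97M-V/def2-TZVP//B3LYP-D3(BJ)/def2-SVP in the gas phase that comes to 31.3 kcal/mol. The starting point of the count comes next. The path has a minimum at its reactant end, a starting point of its own, and from it the same saddle point presents a barrier above the minimum at the reactant end of the path, in electronic energy at ωB97M-V/def2-TZVP//B3LYP-D3(BJ)/def2-SVP in the gas phase that comes to 31.4 kcal/mol.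

The level of theory is the next thing to vary, with the structures held fixed. Across the levels, one set of structures, the saddle point and the minima on both sides as optimised at B3LYP-D3(BJ)/def2-SVP, gives a barrier in electronic energy above the reactant at its lowest located minimum in the gas phase of 27.7 kcal/mol at B3LYP-D3(BJ)/def2-SVP, 27.2 kcal/mol at B3LYP/6-31G(d), 30.8 kcal/mol at M06-2X/6-311+G(d,p), 31.3 kcal/mol at ωB97X-D/def2-TZVP and 31.3 kcal/mol at ωB97M-V/def2-TZVP. Each of these can also be placed beside the level of the geometries. Taking the levels in turn, set against B3LYP-D3(BJ)/def2-SVP, B3LYP/6-31G(d)//B3LYP-D3(BJ)/def2-SVP moves the barrier, counted from the reactant at its lowest located minimum, by 0.5 kcal/mol, which counts as about the same, both in electronic energy in the gas phase. Next, set against B3LYP-D3(BJ)/def2-SVP, M06-2X/6-311+G(d,p)//B3LYP-D3(BJ)/def2-SVP raises the barrier, counted from the reactant at its lowest located minimum, by 3.1 kcal/mol, both in electronic energy in the gas phase. In the same comparison, set against B3LYP-D3(BJ)/def2-SVP, ωB97X-D/def2-TZVP//B3LYP-D3(BJ)/def2-SVP raises the barrier, counted from the reactant at its lowest located minimum, by 3.6 kcal/mol, both in electronic energy in the gas phase.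

The medium comes last, with two solvents and two continuum models for each. For the one solvent, going from the gas phase to a conductor-like polarizable continuum model of acetonitrile at B3LYP-D3(BJ)/def2-SVP, in electronic energy, raises the barrier, counted from the reactant at its lowest located minimum, by 1.3 kcal/mol, and going from the gas phase to the SMD (solvation model based on density) continuum model of acetonitrile at B3LYP-D3(BJ)/def2-SVP, in electronic energy, raises the barrier, counted from the reactant at its lowest located minimum, by 1.4 kcal/mol. For the other, going from the gas phase to a conductor-like polarizable continuum model of toluene at B3LYP-D3(BJ)/def2-SVP, in electronic energy, moves the barrier, counted from the reactant at its lowest located minimum, by 0.7 kcal/mol, which counts as about the same, and going from the gas phase to the SMD (solvation model based on density) continuum model of toluene at B3LYP-D3(BJ)/def2-SVP, in electronic energy, moves the barrier, counted from the reactant at its lowest located minimum, by 0.8 kcal/mol, which counts as about the same.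

What remains is the end of the path. The step has a -5.5 kcal/mol reaction energy between the minima at the two ends of the path, in electronic energy at B3LYP-D3(BJ)/def2-SVP in the gas phase. The step also has a -2.1 kcal/mol reaction energy between the minima at the two ends of the path, in electronic energy at ωB97M-V/def2-TZVP//B3LYP-D3(BJ)/def2-SVP in the gas phase.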